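Let us put the step on the board: `COC(OC)[C@@:7]1(F)[CH:1]=[CH:8][C:6]1=O>>COC(OC)/[C:7](F)=[CH:1]/[CH:8]=[C:6]=O`. The forecaster pictured the two ends of C6-C7 twisting as that bond stretches.

Let us read the drawing slowly with that image in mind. We have a four-membered ring made of C7, C1, C8 and C6. C7 carries the fluorine and the dimethoxymethyl group, C6 carries the carbonyl oxygen, and C1 and C8 share the ring double bond. On the right of the arrow the ring is gone: C6-C7 breaks, C1-C7 rises to a double bond, C8-C1 drops to a single bond, and C6-C8 rises to a double bond. The step drawn here, read from left to right, is an electrocyclic ring opening of a cyclobutenone to a vinylketene.

What would someone holding only these drawings say about the climb? The forecaster expected a twisted ring at the transition state, with the new pi system only partly developed. The forecaster argued that the groups on C7 would matter most. Although the drawn product has fluorine rotated inward, cis to C8, the forecaster mistakenly took it to rotate outward, away from the breaking bond. The forecaster reasoned that its lone pairs would then help the developing pi system and would not repel it. On the same mistaken reading, the dimethoxymethyl group would take the other position on C7 and do little electronically. The forecaster thought that forming the cumulated ketene would make this opening easier than that of a simple cyclobutene. The forecaster concluded that the barrier would be somewhat below that of the unsubstituted ring. C6-C7 should be strongly stretched at the transition state. The forecaster judged that such a bond, still partway to separation in a strongly twisted geometry, would mean a central transition state.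

Now we turn from the drawings to the calculation, and we take its results one at a time. The path runs in one stage. We begin with the one bond that breaks. The calculation has C6-C7 measuring 1.57 Å at the reactant end of the path and C6-C7 measuring 2.12 Å at the transition state. The forecast of 2.05 Å for C6-C7 came out 0.07 Å too short, which counts as a hit.

A word on terms: by bond order is meant the Wiberg bond order in the IAO basis, by charge the IAO charge, at B3LYP-D3(BJ)/def2-SVP. We write down C6-C7 with a bond order of 0.39 at the transition state and C8-C1 with a bond order of 1.43. The remaining two bonds of our list are C6-C8 with a bond order of 1.34 and C1-C7 with a bond order of 1.30. C6-C7 has covered 59% of the way to its product bond order. As for where the saddle point lies along the path, the blind forecast that the transition state would be central holds: the saddle point is central.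

We can also put charges on the two ends of the breaking bond. The carbonyl carbon has a charge of 0.36 e on C6 at the reactant end of the path and a charge of 0.40 e on C6 at the transition state. The other end has a charge of 0.23 e on C7 at the reactant end of the path and a charge of 0.17 e on C7 at the transition state.

Turning to the energies, unless something else is named, an energy here is an electronic energy with zero-point energy at ωB97M-V/def2-TZVP on geometries from B3LYP-D3(BJ)/def2-SVP in the gas phase, and a barrier is counted from the reactant at its lowest located minimum. Between the two ends of the step stands a -5.4 kcal/mol reaction energy in electronic energy with zero-point energy between the separate, relaxed molecules of the two sides at ωB97M-V/def2-TZVP//B3LYP-D3(BJ)/def2-SVP in the gas phase.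

Next we surround the molecule with a continuum, one model at a time. Going from the gas phase to a conductor-like polarizable continuum model of toluene at B3LYP-D3(BJ)/def2-SVP, in electronic energy, moves the barrier, counted from the reactant at its lowest located minimum, by 0.7 kcal/mol, which counts as about the same. With the polar medium on the board, going from the gas phase to a conductor-like polarizable continuum model of acetonitrile at B3LYP-D3(BJ)/def2-SVP, in electronic energy, raises the barrier, counted from the reactant at its lowest located minimum, by 1.2 kcal/mol. Its companion model gives us one more line: going from the gas phase to the SMD (solvation model based on density) continuum model of acetonitrile at B3LYP-D3(BJ)/def2-SVP, in electronic energy, raises the barrier, counted from the reactant at its lowest located minimum, by 1.5 kcal/mol.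

That leaves the height of the climb itself, which we write out method by method. Keeping the structures of the saddle point and of the minima on both sides as B3LYP-D3(BJ)/def2-SVP gave them, the barrier in electronic energy with zero-point energy above the reactant at its lowest located minimum in the gas phase is 31.8 kcal/mol at B3LYP-D3(BJ)/def2-SVP, 32.1 kcal/mol at B3LYP/6-31G(d), 31.7 kcal/mol at B3LYP-D3(BJ)/6-31G(d), 34.4 kcal/mol at PBE0-D3(BJ)/def2-SVP and 35.0 kcal/mol at ωB97M-V/def2-TZVP. The blind forecast of 25.0 kcal/mol for the barrier in electronic energy with zero-point energy above the reactant at its lowest located minimum at ωB97M-V/def2-TZVP//B3LYP-D3(BJ)/def2-SVP in the gas phase came out 10.0 kcal/mol too low.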